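In the step `C[N:7]=[N+:8]=[N-:4].C/[CH:6]=[CH:1]\OC(F)(F)F>>C[N:7]1[N:8]=[N:4][C@H:1](OC(F)(F)F)[C@@H:6]1C`, the azide carries a methyl group on N7, and the terminal nitrogen N4 bears no substituent; N8 stands between them. On the alkene, C6 carries a methyl group and C1 carries the oxygen of a trifluoromethoxy group. The labels pair the ends: N7 joins C6 and N4 joins C1, so two bonds form and a ring of five atoms closes, made of N7, N8, N4, C1 and C6. In the drawn product, C6-C1 drops to a single bond, and N7-N8 drops to a single bond. As drawn, from left to right, this step is a 1,3-dipolar cycloaddition of an azide to an alkene.

The saddle point and the minima on both sides were optimised at B3LYP-D3(BJ)/def2-SVP, and at the saddle point the reacting atoms form a ring of five atoms. Every other level named below is a single point on those structures. Two questions stay open. How high is the barrier at the level of the geometry? How far does that number differ from one level to the next? Energies are given in electronic energy at B3LYP-D3(BJ)/def2-SVP in the gas phase and a barrier is counted from the separated molecules, unless something else is named.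

The first single point keeps the basis set of the geometry's own level: from B3LYP-D3(BJ)/def2-SVP to B3LYP/def2-SVP//B3LYP-D3(BJ)/def2-SVP the barrier, counted from the separated molecules, rises by 6.7 kcal/mol; both barriers are in electronic energy in the gas phase. The second keeps the functional of that level and takes another basis set: from B3LYP-D3(BJ)/def2-SVP to B3LYP-D3(BJ)/def2-TZVP//B3LYP-D3(BJ)/def2-SVP the barrier, counted from the separated molecules, rises by 4.1 kcal/mol; both barriers are in electronic energy in the gas phase. A third level brings another functional along with that basis set: from B3LYP-D3(BJ)/def2-SVP to PBE0-D3(BJ)/def2-TZVP//B3LYP-D3(BJ)/def2-SVP the barrier, counted from the separated molecules, rises by 3.4 kcal/mol; both barriers are in electronic energy in the gas phase. Two levels with yet another functional complete the series, each with its own basis set. For the first of them, from B3LYP-D3(BJ)/def2-SVP to ωB97X-D/6-311+G(d,p)//B3LYP-D3(BJ)/def2-SVP the barrier, counted from the separated molecules, rises by 5.2 kcal/mol; both barriers are in electronic energy in the gas phase. For the second, from B3LYP-D3(BJ)/def2-SVP to ωB97X-D/def2-SVP//B3LYP-D3(BJ)/def2-SVP the barrier, counted from the separated molecules, rises by 3.9 kcal/mol; both barriers are in electronic energy in the gas phase.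

The barriers themselves come in the same order of levels, opening with the geometry's own. Level by level, keeping the structures of the saddle point and of the minima on both sides as B3LYP-D3(BJ)/def2-SVP gave them, the barrier in electronic energy above the separated molecules in the gas phase is 16.5 kcal/mol at B3LYP-D3(BJ)/def2-SVP, 23.2 kcal/mol at B3LYP/def2-SVP, 20.6 kcal/mol at B3LYP-D3(BJ)/def2-TZVP, 19.9 kcal/mol at PBE0-D3(BJ)/def2-TZVP, 21.7 kcal/mol at ωB97X-D/6-311+G(d,p) and 20.4 kcal/mol at ωB97X-D/def2-SVP.

A second quantity remains: how far apart in energy do the two sides of the step lie at each level? The calculation gives a reaction energy that comes to -28.4 kcal/mol between the separate, relaxed molecules of the two sides, in electronic energy at B3LYP-D3(BJ)/def2-SVP in the gas phase. The first single point brings a reaction energy that comes to -21.9 kcal/mol between the separate, relaxed molecules of the two sides, in electronic energy at B3LYP/def2-SVP//B3LYP-D3(BJ)/def2-SVP in the gas phase. Next comes a reaction energy that comes to -21.6 kcal/mol between the separate, relaxed molecules of the two sides, in electronic energy at B3LYP-D3(BJ)/def2-TZVP//B3LYP-D3(BJ)/def2-SVP in the gas phase. The series continues with a reaction energy that comes to -30.7 kcal/mol between the separate, relaxed molecules of the two sides, in electronic energy at PBE0-D3(BJ)/def2-TZVP//B3LYP-D3(BJ)/def2-SVP in the gas phase. Then stands a reaction energy that comes to -32.0 kcal/mol between the separate, relaxed molecules of the two sides, in electronic energy at ωB97X-D/6-311+G(d,p)//B3LYP-D3(BJ)/def2-SVP in the gas phase. The series closes with a reaction energy that comes to -35.1 kcal/mol between the separate, relaxed molecules of the two sides, in electronic energy at ωB97X-D/def2-SVP//B3LYP-D3(BJ)/def2-SVP in the gas phase.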